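I look at the drawn structures: `c1(ccc(C(=O)N[C@H](C(O)=O)CC(NO)=O)cc1)-[c:8]1[n:7][n:11][c:1](C)[n:5][n:9]1.[CH:10]1=[CH:3][C@@H]2CC[C@H]1C2>>c1cc(ccc1[C@@:8]12[C@@H:3]3[C@H:10]([C@:1]([N:5]=[N:9]1)(C)[N:11]=[N:7]2)[C@@H]1C[C@H]3CC1)C(N[C@H](C(O)=O)CC(NO)=O)=O`. On the left stand the substrate and the norbornene. The substrate holds a six-membered ring of four nitrogens and two carbons. C1 and C8 face each other across that ring. C1 carries a methyl group. C8 carries an aryl ring with an amide side chain. The norbornene brings one alkene, between C3 and C10.

Now I read the right side. C8-C3 forms. C1-C10 forms. Both new bonds join the two molecules. C3-C10 turns into a single bond. N5-N9 rises to a double bond. N7-N11 becomes double too. C1-N5, C1-N11, N9-C8 and C8-N7 each drop to a single bond. I have the changes, so I can name the step.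

The reaction is a cycloaddition of an alkene to a tetrazine, as far as the bicycle that still holds nitrogen.

What can one say from the drawings? The forecaster was given the drawings, the changing bonds, the method and what was asked, but no number. The forecaster reasoned that the substrate should offer a low-lying acceptor orbital with its weight on the two ring carbons. It reasoned that the norbornene alkene should be a willing partner. The forecaster judged that the remaining cost would lie in disturbing the ring and bending the alkene. The forecaster expected a positive barrier, kept down by this pairing. The forecaster reasoned that bonding should run ahead at C1. The small methyl group should let C10 come close. The aryl ring on C8 would lose its conjugation as C8 pyramidalizes. The forecaster expected C8-C3 to be the longer forming bond at the transition state.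

I move to the numbers. OrbMol v2 (a neural network potential) yielded the energies and geometries. The potential was built to copy ωB97M-V/def2-TZVPD. Geometries and energies both carry a correction from a small network trained on similar steps at the potential's target DFT level. The zero is the separated molecules, in gas-phase electronic energy.

I take the height next. The reactants face a barrier that comes to 8.2 kcal/mol. The blind forecast of 8.0 kcal/mol for the barrier ended up 0.2 kcal/mol too low. The two sides of the step differ by a -28.9 kcal/mol reaction energy between the isolated, relaxed molecules of the two sides. The path was traced from a single initial conformer.

Now the saddle point itself. Wiberg bond orders and charges come from GFN2-xTB. The substrate has taken up electron density at the transition state, and the norbornene has given up electron density at the transition state. I check the new bonds and find a C8-C3 bond order of 0.27 at the saddle point and a C1-C10 bond order of 0.30. The alkene has a C3-C10 bond order of 1.52. Around C8 the ring shows an N9-C8 bond order of 1.25 and a C8-N7 bond order of 1.21. Around C1 it shows a C1-N5 bond order of 1.25 and a C1-N11 bond order of 1.22. The two nitrogen pairs show an N5-N9 bond order of 1.51 and an N7-N11 bond order of 1.56.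

Lengths remain. The product has C8-C3 at 1.56 Å in the path's last minimum and C1-C10 at 1.55 Å at the end of the path. I go back to the saddle point and read C1-C10 at 2.15 Å at the saddle point. The forecast of 2.14 Å for C1-C10 lay 0.01 Å too short. At the other ring carbon I read C8-C3 at 2.19 Å in the transition state. The guess of 2.28 Å for C8-C3 ended up 0.09 Å too long.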